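What sits on the reacting atoms of `C[Se@:1](=[O:8])[C:3](C)(c1ccc([N+](=O)[O-])cc1)[CH3:7]>>C[Se:1][OH:8].C[C:3](c1ccc([N+](=O)[O-])cc1)=[CH2:7]`? Se1 carries a methyl group, the oxygen O8 drawn double-bonded to it, and C3. Se1 is drawn with a defined configuration. C3 bears no hydrogen: beyond Se1 it carries a methyl group, a phenyl ring with a nitro group para to C3, and C7. C7 is the other methyl carbon on C3, and H7 is one of its three hydrogens.

The step drawn here, read from left to right, is a selenoxide syn elimination.

Which bonds change, and between which atoms? Two bonds break: H7-C7 and C3-Se1. One bond forms: H7-O8, which places the hydrogen from carbon on oxygen. Se1-O8 drops to a single bond, and C7-C3 rises to a double bond. At the saddle point the reacting atoms form a ring of five atoms: Se1, O8, H7, C7 and C3.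

What comes out of the step? One molecule gives two, `C[Se:1][OH:8]` and `[CH2:7]=[C:3](C)c1ccc([N+](=O)[O-])cc1`. In the selenium product, Se1 now bears a hydroxyl group made of O8 and the former H7, and it is no longer a stereocentre. In the alkene, C3 and C7 are the two doubly bonded carbons, with C7 as the methylene end.

The geometries come from B3LYP-D3(BJ)/def2-SVP; the barriers, electronic energies in the gas phase, count from the reactant at its lowest located minimum. Between M06-2X/def2-TZVP and ωB97M-V/def2-TZVP this step's barrier moves by +1.1 kcal/mol: from 23.4 kcal/mol to 24.5 kcal/mol. In its class 151 steps are computed alike, median move +0.7 kcal/mol; eight of ten are found in the span from +0.4 kcal/mol to +1.1 kcal/mol: this step lies at the upper edge of that span. What carries over to a next step computed alike is the barrier at M06-2X/def2-TZVP plus the class's median, with an allowance of 0.4 kcal/mol, as an estimate of the barrier at ωB97M-V/def2-TZVP: eight of ten or more of the steps counted came within the allowance. Before anything is added, this step's two barriers stand 1.1 kcal/mol apart; after the median is added the sum, 24.1 kcal/mol, stands 0.4 kcal/mol away, within the allowance. This step is one of the 151 steps counted.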